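A: The forecaster thought of `C(C[C@H]1[C@@](C(=C(C1=O)C)C)([OH:5])CCC(=O)OCC)CC.c1n(cc[n+:9]1[C:3](=O)C)C.[O-:1]C(=O)C>>O=[C:3](C)[O:5][C@]1([C@H](CCCC)C(C(C)=C1C)=O)CCC(OCC)=O.[OH:1]C(=O)C.n1(C)c[n:9]cc1` that the acetyl methylimidazolium should be a very strong electrophile with an excellent leaving group, and that addition should be easy in electronic terms.

B: What do the drawn structures themselves fix?

A: The step is an acyl transfer from an acyl imidazolium ion to an alcohol, with a carboxylate taking the proton. In the reactants O5 carries H5 and sits on a ring carbon of the substrate that bears no hydrogen, and C3 is the acetyl carbon bonded to N9. Between the two sides O5-C3 forms, H5-O1 forms, C3-N9 breaks and O5-H5 breaks. The forecaster was shown the structures, the changing bonds, the method and the questions, and no number.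

B: With addition so easy, where did it look for a penalty?

A: It reasoned that the penalty should come from the tertiary carbon bearing O5. That carbon was thought to hinder the approach to C3 with its ring, its ester-bearing chain and its neighbouring substituted alkene.

B: Any electronic effect on the oxygen?

A: The forecaster reasoned that the nearby enone and ester groups should make O5 slightly less nucleophilic. It also thought that they should make the hydroxyl proton a little more acidic.

B: Anything from the gas phase?

A: The forecaster pictured a tightly bound ion pair in the gas phase, with the acetate held close to the cationic ring. It reasoned that some of that attraction would have to be reorganised toward the transition state, but that charge should never separate further.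

B: And the shape of the transition state?

A: The forecaster expected a single event with general base help from the acetate. It reasoned that an alkoxide would be much more basic than acetate in the gas phase, so the proton should move substantially only once O5 had begun to bond to C3.

B: Where would that leave the two oxygen bonds?

A: The forecaster expected O5-C3 to be well formed but long at the transition state. It expected O5-H5 to be clearly stretched, with the proton roughly shared and somewhat nearer O5.

B: Now the calculation. What stands behind its numbers?

A: OrbMol v2 (a neural network potential) gave the energies and geometries. The potential stands in for ωB97M-V with def2-TZVPD. Every electronic energy includes a correction from a small network taught on similar steps at the potential's target DFT level. Barriers are counted from the minimum on the reactant side, as gas-phase electronic energy; at the reactant end the molecules form one complex.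

B: How high is the step?

A: The reactants face a 12.2 kcal/mol barrier. The blind forecast of 15.0 kcal/mol for the barrier ended up 2.8 kcal/mol too high. The start is one located arrangement of the partners, in one conformer, which need not be the lowest.

B: And the energy of the products?

A: Here this step has a -19.5 kcal/mol reaction energy from one end of the path to the other, with the products still together as one complex.

B: On to the saddle point. What of the bond between O5 and C3?

A: Bond orders are Wiberg values, computed with GFN2-xTB. The forming bond gives O5-C3 of length 1.34 Å at the path's product end and O5-C3 measuring 1.96 Å at the saddle point. The forecast of 1.75 Å for O5-C3 came out 0.21 Å too short. Beside that length stands a bond order of 0.33 for O5-C3.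

B: And the leaving nitrogen?

A: That contact shows C3-N9 measuring 1.44 Å at the path's start and C3-N9 measuring 1.52 Å at the saddle. Beside them stands a bond order of 0.82 for C3-N9.

B: What of the proton?

A: On the acetate side the structures give an H5-O1 distance of 1.12 Å in the transition state and H5-O1 measuring 1.01 Å in the path's last minimum. The two bond orders to the proton are a bond order of 0.54 for H5-O1 at the saddle and a bond order of 0.28 for O5-H5. On the hydroxyl side come O5-H5 measuring 1.00 Å at the path's reactant end and O5-H5 measuring 1.31 Å at the transition state. The forecast of 1.18 Å for O5-H5 came out 0.13 Å too short. The guess that the proton would sit somewhat nearer O5 did not hold, as it lies nearer O1 at the saddle. Electronic energies include no zero-point energy, while a hydrogen moves in this step. Not drawn is a hydrogen bond at the end, from the former H5 to N9. At the end of this path the imidazole has left the carbon; a shallow tetrahedral adduct on the way is not ruled out at the reference level.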